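The question is what happens in the step `CO[C:9](=O)[C@:8]1(C)[CH:7]=[CH:4][CH:2]=[C:6]1C(F)(F)F>>CO[C:9](=O)[C@:6]1(C(F)(F)F)[C:8](C)=[CH:7][CH:4]=[CH:2]1`: which bonds change, how high is the barrier, and where does the transition state lie?

In the reactant, C8 is a saturated ring carbon that carries the methyl group and the ester carbon C9. Its ring neighbour C6 carries the trifluoromethyl group and is doubly bonded to C2, while the other ring neighbour of C8, C7, is doubly bonded to C4. Comparing the two sides of the drawing, C9-C8 breaks and C9-C6 forms. C8-C7 rises to a double bond, and so does C2-C4. C6-C2 drops to a single bond, and so does C4-C7.

As drawn, from left to right, this step is a [1,5]-sigmatropic shift of an acyl group around a cyclopentadiene ring.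

The forecaster reasoned that nothing would leave the molecule and that no intermediate would be plausible, so it expected a single concerted shift through one transition state. The forecaster argued that the carbonyl carbon should accept electron density from the diene, and that this would keep the barrier below that of a simple alkyl shift. The forecaster also expected the trifluoromethyl group on C6 to push the barrier back up, since that group should draw electron density from the diene. The forecaster reasoned that C8 would keep its saturated character for a long stretch of the path, and it expected the loss of C9-C8 to run ahead of the formation of C9-C6. The transition state should still lie roughly midway, and the forecaster called it central.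

Now the path. What follows is electronic energy at B3LYP-D3(BJ)/def2-SVP in the gas phase wherever nothing else is named, with each barrier counted from the minimum at the reactant end of the path. The bond orders are of Wiberg's kind, in the IAO basis and the charges are IAO charges.

Take C9 and its bonds to C8 and C6: at 2% of the stretch of the path in which the bonds change the electronic energy at B3LYP-D3(BJ)/def2-SVP in the gas phase is 9.9 kcal/mol above the minimum at the reactant end of the path, with C9-C6 at 2.25 Å (bond order 0.05), C9-C8 at 1.58 Å (0.85).

Where does the transition state lie? The transition state comes at 50% of the stretch of the path in which the bonds change. As to its position, the blind forecast that the transition state would be central holds: judged by how far the bond changes have come, the transition state is central.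

How high is that transition state? The calculation gives a barrier in electronic energy above the minimum at the reactant end of the path at B3LYP-D3(BJ)/def2-SVP in the gas phase that comes to 31.5 kcal/mol, beside a barrier in electronic energy above the minimum at the reactant end of the path at ωB97M-V/def2-TZVP//B3LYP-D3(BJ)/def2-SVP in the gas phase that comes to 33.7 kcal/mol. The blind forecast of 26.0 kcal/mol for the barrier in electronic energy above the minimum at the reactant end of the path at B3LYP-D3(BJ)/def2-SVP in the gas phase was 5.5 kcal/mol too low. On the shape of the profile, the blind forecast that the path would run in one stage holds: the path has a single stage.

Do C9-C8 and C9-C6 change together or one after the other? C9-C8 reaches half of its change at 47% of the stretch of the path in which the bonds change, and C9-C6 reaches half of its change at 53% of that stretch. The blind forecast that C9-C8 would change before C9-C6 along the path has the numbers leaning for it: they put C9-C8 ahead, though not by enough on every measure for a firm call.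

Return to C9-C6 and C9-C8: at 98% of the stretch of the path in which the bonds change the electronic energy at B3LYP-D3(BJ)/def2-SVP in the gas phase is 10.5 kcal/mol above the minimum at the reactant end of the path, with C9-C6 at 1.58 Å (bond order 0.85), C9-C8 at 2.29 Å (0.05).

The point at 98% of that stretch is not the path's end: its energy stands 9.7 kcal/mol above the minimum at the product end of the path. The step as a whole shows a reaction energy of 0.8 kcal/mol in electronic energy between the minima at the two ends of the path at B3LYP-D3(BJ)/def2-SVP in the gas phase.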